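`C/[CH:1]=[CH:3]/[CH:9]=[CH2:4].FC[CH:5]=[O:7]`

Exam question: how high is the barrier of this step, and how far does the number differ from one level of theory to another for the same saddle point?

The diene carries a methyl group on C1, and its other end, C4, is a methylene end. The partner is an aldehyde: C5 bears the fluoromethyl group and one hydrogen, and O7 is its carbonyl oxygen. The reaction as drawn is `C/[CH:1]=[CH:3]/[CH:9]=[CH2:4].FC[CH:5]=[O:7]>>C[C@H:1]1[CH:3]=[CH:9][CH2:4][C@@H:5](CF)[O:7]1`. The step drawn here, read from left to right, is a hetero-Diels-Alder reaction of a diene with a heterodienophile.

Reading the two sides, C4-C5 forms and C1-O7 forms. C3-C1 drops to a single bond, C4-C9 drops to a single bond, C5-O7 drops to a single bond, and C9-C3 rises to a double bond. At the saddle point the reacting atoms form a ring of six atoms, and the transition state is endo. The saddle point and the minima on both sides were optimised at B3LYP-D3(BJ)/def2-SVP; B3LYP-D3(BJ)/def2-TZVP and ωB97X-D/def2-TZVP are single points on those geometries.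

Three questions are open. What barrier does each level give for this saddle point? What reaction energy does each give? How far does each single-point barrier stand from the barrier at the geometry's own level?

For the energies, here the level is B3LYP-D3(BJ)/def2-SVP in the gas phase, energies are told in electronic energy and a barrier is measured from the separated molecules, save where something else is named. The optimised saddle point itself carries a 13.4 kcal/mol barrier at B3LYP-D3(BJ)/def2-SVP in the gas phase, in electronic energy, above the separated molecules. A change of basis set brings a 17.6 kcal/mol barrier at B3LYP-D3(BJ)/def2-TZVP//B3LYP-D3(BJ)/def2-SVP in the gas phase, in electronic energy, above the separated molecules. A change of functional on that basis set brings a 20.6 kcal/mol barrier at ωB97X-D/def2-TZVP//B3LYP-D3(BJ)/def2-SVP in the gas phase, in electronic energy, above the separated molecules.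

Now the reaction energies, in the same order of levels. For the whole step, the calculation has a -30.3 kcal/mol reaction energy at B3LYP-D3(BJ)/def2-SVP in the gas phase, in electronic energy, between the separate, relaxed molecules of the two sides. The change of basis set brings a -23.0 kcal/mol reaction energy at B3LYP-D3(BJ)/def2-TZVP//B3LYP-D3(BJ)/def2-SVP in the gas phase, in electronic energy, between the separate, relaxed molecules of the two sides. The change of functional on that basis set brings a -29.0 kcal/mol reaction energy at ωB97X-D/def2-TZVP//B3LYP-D3(BJ)/def2-SVP in the gas phase, in electronic energy, between the separate, relaxed molecules of the two sides.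

What remains is the distance of each single-point barrier from the geometry's own level. Take the change of basis set to begin with: from B3LYP-D3(BJ)/def2-SVP to B3LYP-D3(BJ)/def2-TZVP//B3LYP-D3(BJ)/def2-SVP the barrier, counted from the separated molecules, rises by 4.2 kcal/mol; both barriers are in electronic energy in the gas phase. Then comes the change of functional on that basis set, counted from the same start: from B3LYP-D3(BJ)/def2-SVP to ωB97X-D/def2-TZVP//B3LYP-D3(BJ)/def2-SVP the barrier, counted from the separated molecules, rises by 7.2 kcal/mol; both barriers are in electronic energy in the gas phase.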